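What happens to the four-membered ring in the step `C=[C:9]1[O:7][C:2](=O)[C@:8]1(C)CC#N>>C=[C:9]=[O:7].C[C:8](CC#N)=[C:2]=O`, and what does each reacting atom carry on either side of it?

C8-C9 and C2-O7 have to be broken, while C8-C2 and O7-C9 have to become double bonds. As drawn, from left to right, this step is a [2+2] cycloreversion of a 4-alkylidene beta-lactone to two ketenes.

The reactant `C=[C:9]1[O:7][C:2](=O)[C@:8]1(C)CC#N` has a four-membered ring of C2, C8, C9 and O7, in which C2 and C9 are each joined to O7 and to C8 by single bonds. C2 is the carbonyl carbon of the lactone: beyond its ring bonds to O7 and C8 it bears an exocyclic oxygen through a double bond. C9 is the alkylidene carbon: beyond its ring bonds to O7 and C8 it bears an exocyclic methylene group through a double bond. O7 is the ring oxygen and links C2 to C9. C8 is the saturated ring carbon and the one stereocentre drawn: beyond C2 and C9 it carries a methyl group and a cyanomethyl group. None of the four ring atoms bears hydrogen, and the cyano group lies outside the bonds that change.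

Two bonds break, on opposite sides of the ring, and this divides the ring into the pairs C9 with O7 and C8 with C2. Each pair is already joined in the reactant by a single bond, and that bond rises to a double bond. In the ketene `C=[C:9]=[O:7]`, C9 now bears double bonds to O7 and to the methylene carbon. In the ketene `C[C:8](=[C:2]=O)CC#N`, C8 bears a double bond to C2 along with its methyl and cyanomethyl groups, and the stereocentre is gone.

On geometries from B3LYP-D3(BJ)/def2-SVP throughout: electronic energies in the gas phase, with barriers from the reactant at its lowest located minimum.

+1.0 kcal/mol: by so much this step's barrier moves from M06-2X/def2-TZVP, 49.0 kcal/mol, to ωB97M-V/def2-TZVP, 50.0 kcal/mol.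

In its class, 54 steps computed alike, the same change comes to +0.5 kcal/mol in the median and to between +0.1 kcal/mol and +1.0 kcal/mol in eight of ten: this step lies at the upper edge of that span.

The class's median move, +0.5 kcal/mol, is small: what counts on a next step of this class computed alike is the allowance: the barrier at M06-2X/def2-TZVP with the median added came within 0.5 kcal/mol of the barrier at ωB97M-V/def2-TZVP in eight of ten or more of these steps.

On this step itself 49.0 kcal/mol with the median added gives 49.5 kcal/mol, 0.5 kcal/mol from the 50.0 kcal/mol at ωB97M-V/def2-TZVP: within that allowance; with nothing added the two barriers lie 1.0 kcal/mol apart; this step is one of the 54 steps counted.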